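`[CH2:1]=[CH:3][CH:5]=[CH2:9].C1CC1[CH:7]=[O:4]>>C1CC1[C@H:7]1[CH2:1][CH:3]=[CH:5][CH2:9][O:4]1`

`F/[CH:9]=[CH:5]/[CH:3]=[CH2:1].C1CC1[CH:7]=[O:4]>>F[C@H:9]1[CH:5]=[CH:3][CH2:1][C@H:7](C2CC2)[O:4]1`

The two reactions drawn here belong to one class: read from left to right, each is a hetero-Diels-Alder reaction of a diene with a heterodienophile.

Same in both: the heterodienophile is cyclopropanecarbaldehyde, with a cyclopropyl ring on the aldehyde carbon C7 and O4 as the carbonyl oxygen. Also the same: a four-carbon chain running C1, C3, C5, C9, drawn with double bonds at C1-C3 and C5-C9. In the hydrogen member this diene is butadiene itself. In the fluoro member it is butadiene with one fluorine on the end carbon C9. That is the one group changed: the hydrogen member has a hydrogen on C9 where the fluoro member has fluorine. It sits directly on a reacting atom. For both reactions, two bonds form: C1-C7 and C9-O4. No bond breaks outright. C7-O4, C1-C3 and C5-C9 each drop to a single bond, and C3-C5 rises to a double bond. The hydrogen member ends in a dihydropyran, a six-membered ring of O4, C7, C1, C3, C5 and C9, with cyclopropyl on C7 and the ring double bond at C3-C5. The fluoro member ends in that same ring skeleton, with C9 carrying both fluorine and O4.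

Which barrier is the lower is said only for gaps over 1.0 kcal/mol; each structure is the one optimised at B3LYP-D3(BJ)/def2-SVP, whatever the level of its energy; the zero of both barriers is the separated molecules; the kind of energy and the medium stay the same throughout: electronic energy, in the gas phase.

The hydrogen member comes to a barrier of 25.4 kcal/mol at B3LYP-D3(BJ)/def2-SVP, the fluoro member to one of 22.0 kcal/mol; between the two lies a gap of 3.4 kcal/mol, the fluoro member being the lower.

At ωB97M-V/def2-TZVP one finds a barrier of 30.1 kcal/mol for the hydrogen member and of 26.3 kcal/mol for the fluoro member; between the two lies a gap of 3.8 kcal/mol, the fluoro member being the lower.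

The barriers move by +4.7 kcal/mol for the hydrogen member and by +4.3 kcal/mol for the fluoro member between B3LYP-D3(BJ)/def2-SVP and ωB97M-V/def2-TZVP: the gap (the fluoro member's barrier less the hydrogen member's) goes from -3.4 kcal/mol to -3.8 kcal/mol and so moves by 0.4 kcal/mol.

Over 509 counted pairs, made of 516 reactions of this class, a gap moves by 0.5 kcal/mol in the median where a barrier moves by 5.1 kcal/mol (sizes alone), and by 0.9 kcal/mol or less in eight pairs of ten; counted over the 357 pairs whose gap is called at B3LYP-D3(BJ)/def2-SVP: the same order at ωB97M-V/def2-TZVP in 331, the other order in 1, too close to call in 25; this pair is among those counted.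

When a further pair of the class is taken up, the gap at B3LYP-D3(BJ)/def2-SVP carries over to ωB97M-V/def2-TZVP as it is, within 0.9 kcal/mol in eight cases of ten; the barriers themselves move at least twice as far: 5.1 kcal/mol in the median against 0.5 kcal/mol; these numbers are on the change of level alone, not on how true either level is.

Here the gap moves by 0.4 kcal/mol and so lies within the 0.9 kcal/mol that eight of ten keep; the pair's order holds: the fluoro member has the lower barrier at B3LYP-D3(BJ)/def2-SVP and at ωB97M-V/def2-TZVP.

How often such an estimate holds was counted on some computed cases of the class; for further cases it may hold less often.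

The members are compared by their exo transition states, and the endo ones are left out.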